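Both reactions bring methanol, `C[OH:5]`, to a conjugated imine. In the methyl member the partner is `[H]/N=[C:6](/C)[CH:8]=C`, in the hydrogen member it is `[H]/N=[CH:6]\[CH:8]=C`. C6 is the imine carbon. It bears the nitrogen by a double bond, the vinyl carbon C8, and the one group that varies: a methyl group or a hydrogen atom.

Which bonds change? O5-C6 forms and H5-C8 forms, while O5-H5 breaks and C6-C8 breaks. The products are an imino ether, `[H]/N=C(/C)OC` or `[H]/N=C\OC`, and ethene, `C=C`. At the transition state the reacting atoms form a ring of four atoms. The varied group sits directly on an atom that takes on one bond and gives up another.

What would one expect from the drawings alone? The forecaster pictured O5 attacking C6 as a nucleophile. The forecaster reasoned that a methyl group on C6 would donate electron density and would make that carbon a poorer partner for the incoming oxygen. It also expected the methyl group to get in the way where O5, C6 and C8 are pinched together in the small ring. The forecaster thought that the alkyl group's help to the imino ether product would count for too little at the saddle point. The hydrogen member was therefore expected to have the lower barrier, by a moderate margin.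

On the energies, what follows is electronic energy at B3LYP-D3/TZVP in the gas phase wherever nothing else is named, with each barrier counted from the separate reactants, each as the data set optimised it on its own. The energies are the RGD1 data set's own, at B3LYP-D3/TZVP; the set assigned each saddle point to its reaction with a trained classifier and reports no path followed from any of them at a DFT level; bond orders and charges are ours, at B3LYP-D3(BJ)/def2-SVP on the data set's geometries. As to which member lies below the other, the blind forecast that the hydrogen member would have the lower barrier does not hold: the barrier in electronic energy at B3LYP-D3/TZVP in the gas phase (above the separate reactants, each as the data set optimised it on its own) for the methyl member, 73.4 kcal/mol, is lower than that for the hydrogen member, 76.0 kcal/mol. On the size of the difference: the blind forecast of 3.0 kcal/mol for the gap by which the hydrogen member would lie below the other, both barriers taken in electronic energy at B3LYP-D3/TZVP in the gas phase (above the separate reactants, each as the data set optimised it on its own), came out 5.6 kcal/mol too large. Set side by side, the barrier in electronic energy at B3LYP-D3/TZVP in the gas phase (above the separate reactants, each as the data set optimised it on its own) of the methyl member lies 2.6 kcal/mol below that of the hydrogen member.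

Where do the two reactions come out in energy? In the calculation the reaction energy in electronic energy at B3LYP-D3/TZVP in the gas phase (between the molecules of the two sides, each as the data set optimised it on its own) for the hydrogen member, -1.1 kcal/mol, is higher than that for the methyl member, -2.4 kcal/mol.

What does each saddle point look like? The group stands on C6. The bonds to ask about are the two that C6 takes part in. For the bond to oxygen, O5-C6 at the transition state of the methyl member, 1.96 Å, is longer than that bond at the transition state of the hydrogen member, 1.83 Å. For the bond to the vinyl carbon, C6-C8 at the transition state of the hydrogen member, 1.91 Å, is shorter than that bond at the transition state of the methyl member, 2.02 Å.

And the hydrogen transfer on the other side of the ring? There the two members are about the same in the H5-C8 distance, the O5-H5 distance, the charge on H5 and the charge on C8, all at the transition state.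

How is charge spread over C6 and O5? Here the charges are IAO charges and the bond orders are of Wiberg's kind, in the IAO basis, at B3LYP-D3(BJ)/def2-SVP on the data set's geometries. At the substituted carbon, the charge on C6 at the transition state of the hydrogen member, 0.19 e, is more negative than that at the transition state of the methyl member, 0.34 e. At the oxygen, the charge on O5 at the transition state of the hydrogen member, -0.49 e, is more positive than that at the transition state of the methyl member, -0.53 e.

How far have the bonds changed? By the computed bond orders the transition state is central in both members. Within the methyl member, at the transition state of the methyl member, O5-C6 is less advanced than C6-C8, and at the transition state of the methyl member, C6-C8 and O5-H5 are about equally far along.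

Does the C6-C8 distance at the transition state go along with the barrier?

In this pair the lower barrier in electronic energy at B3LYP-D3/TZVP in the gas phase goes with the longer C6-C8 distance at the transition state.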